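Here is the step as drawn: `C[C:11]1=[CH:4][C@H:8]2[C:6](=O)[O:5][C@:10]1(C(F)(F)F)[CH:2]=[CH:7]2>>O=[C:6]=[O:5].C[c:11]1[c:10](C(F)(F)F)[cH:2][cH:7][cH:8][cH:4]1`. The forecaster thought at once that carbon dioxide would leave and that a benzene ring would stay behind.

I read the reactant atom by atom: `C[C:11]1=[CH:4][C@H:8]2[C:6](=O)[O:5][C@:10]1(C(F)(F)F)[CH:2]=[CH:7]2`. C8 and C10 are the two bridgeheads. One bridge is the lactone unit: C6 and O5, with C6 bonded to C8 and O5 bonded to C10. C6 also carries the carbonyl oxygen. Two carbon bridges complete the skeleton. One runs through C4 and C11, with a double bond between them and the methyl group on C11. The other runs through C2 and C7, again with a double bond between them. C10 carries the trifluoromethyl group. C8 carries a hydrogen. The all-carbon ring of the reactant has six members.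

Two bonds break: C8-C6 and C10-O5. The lactone bridge leaves with its carbonyl oxygen as `O=C=O`. What stays is `C[c:11]1[cH:4][cH:8][cH:7][cH:2][c:10]1C(F)(F)F`, with the methyl group on C11 and the trifluoromethyl group on C10.

As drawn, from left to right, this step is a retro-Diels-Alder loss of carbon dioxide from the bicyclic adduct of a 2-pyrone and an alkyne.

Now the forecast, step by step. The forecaster reasoned that the driving force should be large. It argued that a substituted benzene and a free carbon dioxide would both pay for the step. The forecaster concluded that the transition state should be early and should resemble the reactant. It thought that carbon dioxide would be so stable a product that the barrier should stay within bounds.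

Then came the question of which bond would stretch further. The forecaster assumed that C10-O5 would break with heterolytic character. It reasoned that the trifluoromethyl group should destabilize cationic character at C10. That group should hold C10-O5 back at this stage. The forecaster judged C8-C6 to be the weaker bond. It expected allylic stabilization to help as that bond broke. It concluded that C8-C6 should be clearly the longer of the two at the transition state. It guessed a value for each length and one for the barrier.

I commit to an order of business: lengths, then bond orders, then energy.

I begin with the carbon-carbon bond. The optimised reactant has a C8-C6 distance of 1.54 Å at the reactant end of the path. Moving along the path, next comes a C8-C6 distance of 1.75 Å at the transition state. The forecast of 2.25 Å for C8-C6 came out 0.50 Å too long.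

I do the same for the carbon-oxygen bond. The computed reactant has a C10-O5 distance of 1.46 Å at the reactant end of the path. Then comes a C10-O5 distance of 1.92 Å at the transition state. The forecast of 1.95 Å for C10-O5 came out 0.03 Å too long, which counts as a hit. The guess that C8-C6 would be clearly the longer of the two at the transition state does not hold: it is the shorter.

I want a second measure of the same saddle point. Bond orders are Wiberg bond orders in the IAO basis and charges are IAO charges, at B3LYP-D3(BJ)/def2-SVP. The two bonds that break show a C8-C6 bond order of 0.65 at the transition state and a C10-O5 bond order of 0.44. In the ring I read a C7-C2 bond order of 1.70 and a C4-C11 bond order of 1.68. Their neighbours show a C8-C7 bond order of 1.11 and a C8-C4 bond order of 1.10. The departing unit has an O5-C6 bond order of 1.39.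

Then progress, bond by bond. C8-C6 stands at 29% of its change in bond order, and C10-O5 stands at 51% of its change in bond order. For the pair, the two breaking bonds have made 40% of their change in bond order on average. Now I rank them. C10-O5 is further along than C8-C6 at the transition state. And the shape of the path? Along the path the bonds change in one stage. Now the place of the saddle point on that path. The blind forecast that the transition state would be early holds: the saddle point is early.

Energy remains. What follows is free energy (harmonic, 1 atm) at PBE0-D3(BJ)/def2-SVP on geometries from B3LYP-D3(BJ)/def2-SVP in the gas phase wherever nothing else is named, with each barrier counted from the minimum at the reactant end of the path. The whole step comes to a reaction energy of -52.7 kcal/mol in free energy (harmonic, 1 atm) between the minima at the two ends of the path at PBE0-D3(BJ)/def2-SVP//B3LYP-D3(BJ)/def2-SVP in the gas phase.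

Does the surrounding medium move the climb? Going from the gas phase to the SMD (solvation model based on density) continuum model of acetonitrile at B3LYP-D3(BJ)/def2-SVP, in electronic energy, moves the barrier, counted from the reactant at its lowest located minimum, by 0.8 kcal/mol, which counts as about the same. For a second medium, going from the gas phase to the SMD (solvation model based on density) continuum model of toluene at B3LYP-D3(BJ)/def2-SVP, in electronic energy, moves the barrier, counted from the reactant at its lowest located minimum, by 0.4 kcal/mol, which counts as about the same.

Finally the barrier itself, level by level. With the saddle point and the minima on both sides kept as optimised at B3LYP-D3(BJ)/def2-SVP, the barrier in free energy (harmonic, 1 atm) above the minimum at the reactant end of the path in the gas phase comes to 14.1 kcal/mol at B3LYP-D3(BJ)/def2-SVP, 13.3 kcal/mol at B3LYP-D3(BJ)/6-31G(d), 19.6 kcal/mol at ωB97M-V/def2-TZVP, 17.7 kcal/mol at ωB97X-D/6-311+G(d,p) and 17.7 kcal/mol at PBE0-D3(BJ)/def2-SVP. The blind forecast of 26.0 kcal/mol for the barrier in free energy (harmonic, 1 atm) above the minimum at the reactant end of the path at PBE0-D3(BJ)/def2-SVP//B3LYP-D3(BJ)/def2-SVP in the gas phase came out 8.3 kcal/mol too high.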